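`COC(=O)C[N+:9](=[CH2:7])[O-:6].CC[C:4]#[CH:1]`

Student: When people quote the barrier of a step, which number do they mean?

Tutor: Take one case and look at the ring of five atoms, C7, N9, O6, C1 and C4, in the reaction as drawn: `COC(=O)C[N+:9](=[CH2:7])[O-:6].CC[C:4]#[CH:1]>>CC[C:4]1=[CH:1][O:6][N:9](CC(=O)OC)[CH2:7]1`. On the left, C7 is doubly bonded to N9, and N9 carries O6 and the side chain with the ester group. Beside it stands `[CH:1]#[C:4]CC`, with a triple bond between C4 and C1 and an ethyl group on C4. Two new bonds close the ring, C7-C4 and O6-C1. C7-N9 drops to a single bond, and C4-C1 drops to a double bond.

As drawn, from left to right, this step is a 1,3-dipolar cycloaddition of a nitrone to an alkyne.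

How high is the saddle point of this step? Does that height stay put when the kind of energy changes? And what happens when the level of theory changes?

We need a starting convention. What follows is electronic energy at ωB97M-V/def2-TZVP on geometries from B3LYP-D3(BJ)/def2-SVP in the gas phase, with each barrier counted from the separated molecules, wherever nothing else is named. On that footing, the step has a barrier that comes to 12.3 kcal/mol above the separated molecules, in electronic energy at ωB97M-V/def2-TZVP//B3LYP-D3(BJ)/def2-SVP in the gas phase.

Now walk through the kinds of energy. Zero-point energy comes first, and the step shows a barrier that comes to 13.7 kcal/mol above the separated molecules, in electronic energy with zero-point energy at ωB97M-V/def2-TZVP//B3LYP-D3(BJ)/def2-SVP in the gas phase. Enthalpy is the next stop, with a barrier that comes to 13.1 kcal/mol above the separated molecules, in enthalpy at ωB97M-V/def2-TZVP//B3LYP-D3(BJ)/def2-SVP in the gas phase. The level of the geometries offers a comparison here, and there going from electronic energy to enthalpy at B3LYP-D3(BJ)/def2-SVP in the gas phase moves the barrier, counted from the separated molecules, by 0.8 kcal/mol: the two values count as about the same.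

Free energy comes next, and the calculation places the step at a barrier that comes to 26.9 kcal/mol above the separated molecules, in free energy (harmonic, 1 atm) at ωB97M-V/def2-TZVP//B3LYP-D3(BJ)/def2-SVP in the gas phase. With the low modes treated after Grimme, the step carries a barrier that comes to 27.2 kcal/mol above the separated molecules, in free energy (low modes after Grimme, 1 atm) at ωB97M-V/def2-TZVP//B3LYP-D3(BJ)/def2-SVP in the gas phase.

A standard state fixes the reference concentration at which each dissolved species is counted when a free energy is quoted. Changing it gives the harmonic treatment a barrier that comes to 25.0 kcal/mol above the separated molecules, in free energy (harmonic, 1 M) at ωB97M-V/def2-TZVP//B3LYP-D3(BJ)/def2-SVP in the gas phase. The low-mode treatment then gives a barrier that comes to 25.3 kcal/mol above the separated molecules, in free energy (low modes after Grimme, 1 M) at ωB97M-V/def2-TZVP//B3LYP-D3(BJ)/def2-SVP in the gas phase. The level of the geometries offers the same comparison, and there going from electronic energy to free energy (low modes after Grimme, 1 M) at B3LYP-D3(BJ)/def2-SVP in the gas phase raises the barrier, counted from the separated molecules, by 13.0 kcal/mol.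

Now keep the geometries and vary the level of theory instead. On the geometries optimised at B3LYP-D3(BJ)/def2-SVP, the saddle point's and those of the minima on both sides, the barrier in electronic energy above the separated molecules in the gas phase comes to 6.5 kcal/mol at B3LYP-D3(BJ)/def2-SVP, 14.3 kcal/mol at B3LYP/6-31G(d), 9.6 kcal/mol at ωB97X-D/def2-SVP, 14.4 kcal/mol at ωB97X-D/def2-TZVP and 12.3 kcal/mol at ωB97M-V/def2-TZVP.

Take the level of the geometries as the reference for three comparisons. For the first, from B3LYP-D3(BJ)/def2-SVP to B3LYP/6-31G(d)//B3LYP-D3(BJ)/def2-SVP the barrier, counted from the separated molecules, rises by 7.8 kcal/mol; both barriers are in electronic energy in the gas phase. For the second, from B3LYP-D3(BJ)/def2-SVP to ωB97X-D/def2-SVP//B3LYP-D3(BJ)/def2-SVP the barrier, counted from the separated molecules, rises by 3.1 kcal/mol; both barriers are in electronic energy in the gas phase. For the third, from B3LYP-D3(BJ)/def2-SVP to ωB97X-D/def2-TZVP//B3LYP-D3(BJ)/def2-SVP the barrier, counted from the separated molecules, rises by 7.9 kcal/mol; both barriers are in electronic energy in the gas phase.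

Where does the step lead?

The path shows a reaction energy of -44.8 kcal/mol between the minima at the two ends of the path, in electronic energy at B3LYP-D3(BJ)/def2-SVP in the gas phase.

The step has a reaction energy of -46.6 kcal/mol between the minima at the two ends of the path, in electronic energy at ωB97M-V/def2-TZVP//B3LYP-D3(BJ)/def2-SVP in the gas phase.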